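What could the forecaster see? It saw the structures of the step, `FC(F)(F)[C:2](=[NH:5])[O:7][CH2:3]/[CH:9]=[CH:8]\C1CCCC1>>FC(F)(F)[C:2]([NH:5][C@@H:8](C1CCCC1)[CH:9]=[CH2:3])=[O:7]`, and the list of bonds that change.

As drawn, from left to right, this step is a [3,3]-sigmatropic rearrangement of an allylic imidate to an amide (the Overman type).

Read the drawing atom by atom. In the reactant N5 is double-bonded to C2. C2 also bears the trifluoromethyl group and O7. O7 is joined to the methylene carbon C3, C3 is joined to C9, and C9 is double-bonded to C8, which carries the cyclopentyl ring. N5-C8 forms and O7-C3 breaks. C2-O7 rises to a double bond and N5-C2 drops to a single bond. C3-C9 rises to a double bond and C9-C8 drops to a single bond. What the forecaster lacked was every number: an energy, a distance, a bond order. All it could do was reason from the drawing.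

The forecaster reasoned that the trifluoromethyl group on C2 would pull electron density from the imidate. It thought the oxygen should then be a better leaving partner, and that the nitrogen should donate somewhat less. The cyclopentyl ring on C8 was thought to slow bond formation at that carbon slightly. The forecaster judged that these features would set the height of the barrier. The forecaster pictured O7-C3 stretched noticeably at the transition state but still unbroken, and it pictured N5-C8 as still long. The forecaster concluded that both bonds should stand about midway in distance terms, and that the transition state should be central.

Those are claims, and each needs its number. What does the step yield overall, and how high is the climb? What follows is electronic energy at ωB97M-V/def2-TZVP on geometries from B3LYP-D3(BJ)/def2-SVP in the gas phase wherever nothing else is named, with each barrier counted from the reactant at its lowest located minimum. For the two ends of the step, the calculation has a reaction energy in electronic energy between the separate, relaxed molecules of the two sides at ωB97M-V/def2-TZVP//B3LYP-D3(BJ)/def2-SVP in the gas phase that comes to -17.4 kcal/mol. How much can the surrounding medium move the barrier? Going from the gas phase to a conductor-like polarizable continuum model of toluene at B3LYP-D3(BJ)/def2-SVP, in electronic energy, lowers the barrier, counted from the reactant at its lowest located minimum, by 1.3 kcal/mol. Going from the gas phase to a conductor-like polarizable continuum model of acetonitrile at B3LYP-D3(BJ)/def2-SVP, in electronic energy, lowers the barrier, counted from the reactant at its lowest located minimum, by 2.5 kcal/mol. And how much hangs on the choice of method? Keeping the structures of the saddle point and of the minima on both sides as B3LYP-D3(BJ)/def2-SVP gave them, the barrier in electronic energy above the reactant at its lowest located minimum in the gas phase is 29.1 kcal/mol at B3LYP-D3(BJ)/def2-SVP, 27.5 kcal/mol at B3LYP-D3(BJ)/6-31G(d), 36.4 kcal/mol at M06-2X/6-31G(d), 33.9 kcal/mol at PBE0-D3(BJ)/def2-TZVP and 35.2 kcal/mol at ωB97M-V/def2-TZVP. The blind forecast of 27.0 kcal/mol for the barrier in electronic energy above the reactant at its lowest located minimum at ωB97M-V/def2-TZVP//B3LYP-D3(BJ)/def2-SVP in the gas phase was 8.2 kcal/mol too low.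

The height alone says nothing about the shape of the crossing, so the geometry has to be asked for separately. The six reacting atoms form a ring at the transition state, in the chair shape. What distance does a finished bond give for comparison? The computed product has N5-C8 at 1.47 Å at the product end of the path. The transition state has N5-C8 at 2.26 Å at the transition state. The forecast of 2.20 Å for N5-C8 was 0.06 Å too short, which counts as a hit.

Now the other side of the ring. The breaking bond starts the path with O7-C3 at 1.46 Å at the reactant end of the path. The optimised structure of the transition state has O7-C3 at 2.02 Å at the transition state. The forecast of 1.90 Å for O7-C3 was 0.12 Å too short, which counts as a hit.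

Distances leave one thing open: how much bonding remains across those gaps? By bond order is meant the Wiberg bond order in the IAO basis, by charge the IAO charge, at B3LYP-D3(BJ)/def2-SVP. Across the two gaps the structure carries an N5-C8 bond order of 0.27 at the transition state and an O7-C3 bond order of 0.34. Around C2 it shows a C2-O7 bond order of 1.39 and an N5-C2 bond order of 1.56. Along the carbons it shows a C3-C9 bond order of 1.46 and a C9-C8 bond order of 1.46.

Does charge move as well? On the oxygen, the reactant has a charge of -0.36 e on O7 at the reactant end of the path, and the transition state has a charge of -0.44 e on O7 at the transition state. On the alkene side, the reactant has a charge of -0.10 e on C8 at the reactant end of the path, and the transition state has a charge of 0.02 e on C8 at the transition state.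

What kind of path is this? The path has a single stage. Which bond moves on that path, and in what sequence? Along the path O7-C3 changes before N5-C8. At the transition state, O7-C3 is further along than N5-C8. In figures, N5-C8 stands at 28% of its change in bond order at the transition state, and O7-C3 stands at 61% of its change in bond order. The two forming and breaking bonds have made 45% of their change in bond order on average. What does that make of the transition state? The blind forecast that the transition state would be central holds: this is a central transition state.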